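Student: Can you take me through this step, with the substrate, the isobutyryl pyrrolidinopyridinium and the isobutyrate?

Tutor: At the transition state, which oxygen holds the hydrogen that moves? Let us read the drawing and work toward that question. Here is the step: `C1(=O)[C@@H]2N(C(=O)N1c1c3ccccc3c(cc1)[N+](=O)[O-])CC[C@H]2[OH:8].C1CCN(c2cc[n+:1](cc2)[C:4](C(C)C)=O)C1.C(C)(C([O-:7])=O)C>>c12ccccc2c(N2C([C@@H]3N(CC[C@H]3[O:8][C:4](=O)C(C)C)C2=O)=O)ccc1[N+]([O-])=O.O=C(C(C)C)[OH:7].[n:1]1ccc(cc1)N1CCCC1`.

The drawing shows an acyl transfer from an acyl pyridinium ion to an alcohol, with a carboxylate taking the proton.

Begin on the left. The substrate has two fused five-membered rings, and a nitronaphthyl group stands on a ring nitrogen between two carbonyl groups. A hydroxyl group stands on one ring carbon; its oxygen is O8 and its hydrogen is H8. C4 is the carbonyl carbon of the isobutyryl group. It bears an isopropyl group and is bonded to N1, the nitrogen of a pyridine ring with a formal positive charge. That ring carries a pyrrolidine ring at the position opposite N1. The isobutyrate carries the formal negative charge on O7.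

Now look to the right. O8 is bonded to C4 in an ester, the former H8 sits on O7 in the acid, and N1 is the neutral nitrogen of the pyridine. Reading across the arrow, O8-C4 forms and H8-O7 forms, while C4-N1 breaks and O8-H8 breaks. Two centres carry the questions: C4, between N1 and O8, and H8, between O8 and O7. How long are these bonds at the saddle point, and how do they stand beside the drawn sides?

Below, the Wiberg bond orders were computed with GFN2-xTB. The reactant has C4-N1 measuring 1.46 Å at the path's reactant end and O8-H8 measuring 1.02 Å at the path's start. The saddle point shows lengths of 2.10 Å for O8-C4 and 1.04 Å for H8-O7 and 1.50 Å for C4-N1 and 1.49 Å for O8-H8. The product has O8-C4 at 1.37 Å at the path's end and H8-O7 measuring 0.97 Å at the path's product end.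

And in bond orders, how is H8 shared between O8 and O7? Around this hydrogen the saddle point has H8-O7 with a bond order of 0.68 in the transition structure, beside O8-H8 with a bond order of 0.15. How is C4 shared between O8 and N1? Around this carbon the same structure has O8-C4 with a bond order of 0.26, beside C4-N1 with a bond order of 0.87.

What does the step cost, and where does it finish? The neural network potential OrbMol v2 supplied the energies and geometries. The potential was fitted to ωB97M-V with def2-TZVPD. A small network trained on related steps at the potential's target DFT level corrected the electronic energies. Throughout, gas-phase electronic energy is meant, counted from the minimum at the start of the path; at the reactant end the molecules form one complex. This step has a 5.1 kcal/mol barrier. On the product side stands an energy of reaction of -13.8 kcal/mol between the path's two minima, where the products stay together as one complex. Just one starting arrangement and conformer of the partners was followed. The electronic energies contain no zero-point energy, while a hydrogen moves in this step. At the end of this path the pyridine has left the carbon; a shallow tetrahedral adduct on the way is not ruled out at the reference level.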